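Let us put the step on the board: `N#CC[C:1](CC#N)=[N+:8]([O-])[O-].CC[CH:7]=[O:2]>>CC[C@@H:7]([C:1](CC#N)(CC#N)[N+:8](=O)[O-])[O-:2]`. C1 carries two arms, each a methylene with a cyano group at its end, and is double-bonded to N8, which bears two oxygens with formal negative charges. C7 carries an ethyl group and a hydrogen and is double-bonded to O2.

Partner A is `N#CC[C:1](CC#N)=[N+:8]([O-])[O-]`, which bears C1 and N8, and partner B is `CC[CH:7]=[O:2]`, which bears O2 and C7.

As drawn, from left to right, this step is an addition of a nitronate to an aldehyde, the carbon-carbon step of the Henry reaction.

Reading across the arrow, C1-C7 forms. C1-N8 drops to a single bond, and C7-O2 drops to a single bond. On the right, O2 bears the negative charge, and N8 keeps one oxygen with a negative charge and one double-bonded oxygen.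

That leaves us several questions. How far has the new bond come at the saddle point, and what has happened to the two old double bonds? Which partner hands over electrons? What does the bending cost, how high is the barrier, and where does the step end?

We begin with the shape of the path: the path has a single stage, and its saddle point has a single imaginary frequency of 296i cm-1. The optimised structure there shows a C1-C7 distance of 1.91 Å at the transition state, and the path ends with a C1-C7 distance of 1.69 Å at the product end of the path.

To talk about bonds we need a yardstick: the bond orders are of Wiberg's kind, in the IAO basis and the charges are IAO charges, at B3LYP-D3(BJ)/ma-def2-SVP (with p functions on hydrogen). At the saddle point we read a C1-C7 bond order of 0.54 at the transition state, alongside a C1-N8 bond order of 1.05 and a C7-O2 bond order of 1.39. C1-C7 has made 70% of its change in bond order, and this is a late transition state.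

Now the electrons. Partner A has given up 0.47 e of charge at the transition state, and partner B has taken up 0.47 e of charge at the transition state. On the receiving carbon, C7 starts with a charge of 0.29 e on C7 at the reactant end of the path and shows a charge of 0.21 e on C7 at the transition state.

Next we turn to energies, and energies are given in electronic energy at ωB97M-V/def2-TZVP//B3LYP-D3(BJ)/ma-def2-SVP (with p functions on hydrogen) in a conductor-like polarizable continuum model of dimethyl sulfoxide and a barrier is counted from the complex of the two partners, unless something else is named; the geometries were optimised in that medium too.

What does each partner pay to reach its saddle-point shape? Here, the electronic distortion energy of partner A at B3LYP-D3(BJ)/ma-def2-SVP (with p functions on hydrogen) in a conductor-like polarizable continuum model of dimethyl sulfoxide, 8.6 kcal/mol, is smaller than that of partner B, 17.9 kcal/mol. Paying against that bill, the calculation has an electronic interaction energy of -22.5 kcal/mol between the two distorted partners at the transition state at B3LYP-D3(BJ)/ma-def2-SVP (with p functions on hydrogen) in a conductor-like polarizable continuum model of dimethyl sulfoxide.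

How high is the pass, then? We find a barrier of 8.4 kcal/mol in electronic energy above the complex of the two partners at ωB97M-V/def2-TZVP//B3LYP-D3(BJ)/ma-def2-SVP (with p functions on hydrogen) in a conductor-like polarizable continuum model of dimethyl sulfoxide.

And where does the step end? It closes with a reaction energy that comes to 5.5 kcal/mol in electronic energy between the minima at the two ends of the path at ωB97M-V/def2-TZVP//B3LYP-D3(BJ)/ma-def2-SVP (with p functions on hydrogen) in a conductor-like polarizable continuum model of dimethyl sulfoxide.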